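`C[Si](C)(C)[C:1](/[CH:4]=[CH:7]\[CH:6]=[CH:8]\C)=[C:3]=O`

A trimethylsilyl group sits on C1, the ketene carbon that also carries the dienyl chain, and a methyl group sits on C8, the terminal carbon of that chain: `C[Si](C)(C)[C:1](/[CH:4]=[CH:7]\[CH:6]=[CH:8]\C)=[C:3]=O>>C[Si](C)(C)[C:1]1=[CH:4][CH:7]=[CH:6][C@H:8](C)[C:3]1=O`. The step drawn here, read from left to right, is a six-electron ring closure of a dienylketene to a cyclohexa-2,4-dienone. In the reactant `C/[CH:8]=[CH:6]/[CH:7]=[CH:4]\[C:1](=[C:3]=O)[Si](C)(C)C`, C3 is double-bonded both to oxygen and to C1. The chain runs from C1 through C4, C7 and C6 to C8, with double bonds at C4-C7 and C6-C8 and a single bond at C7-C6. The new bond C3-C8 joins the ketene carbon to the methyl-bearing chain end. C3-C1 drops to a single bond, C4-C7 drops to a single bond, and C6-C8 drops to a single bond. C1-C4 rises to a double bond, and C7-C6 rises to a double bond. The product `C[C@H:8]1[CH:6]=[CH:7][CH:4]=[C:1]([Si](C)(C)C)[C:3]1=O` has a new six-membered ring of C1, C4, C7, C6, C8 and C3. In it, C3 is a ketone carbon, C8 is a stereocentre bearing hydrogen and methyl, and C1 is a ring alkene carbon bearing the trimethylsilyl group. Both barriers are electronic energies in the gas phase, counted from the reactant at its lowest located minimum, on geometries from B3LYP-D3(BJ)/def2-SVP. This step's barrier is 11.9 kcal/mol at B3LYP-D3(BJ)/def2-SVP and 15.3 kcal/mol at ωB97M-V/def2-TZVP: it moves by +3.4 kcal/mol. In its class, 115 steps computed alike, the same change comes to +2.8 kcal/mol in the median and to between +2.0 kcal/mol and +3.5 kcal/mol in eight of ten: this step lies inside that span. For a next step of this class computed alike, add the class's median to its barrier at B3LYP-D3(BJ)/def2-SVP and allow 0.8 kcal/mol either way for the barrier at ωB97M-V/def2-TZVP: of the steps counted, eight of ten or more bear that out. On this step itself the barrier at B3LYP-D3(BJ)/def2-SVP lies 3.4 kcal/mol from the one at ωB97M-V/def2-TZVP; the median added brings it to 14.7 kcal/mol, 0.6 kcal/mol away: within the allowance. This step is itself among the 115 steps counted.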